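A: Read the drawings. In `C[NH:7][C:9](=[O:3])[C:4](N)=[C:5](C)C` the amide nitrogen N7 carries a methyl group, and in `C[C:5](C)=[C:4](N)[C:9]([NH2:7])=[O:3]` the same place holds a hydrogen. Around it both molecules are alike: C5 carries two methyl groups, C4 an amino group, and C9 the oxygen O3.

B: Where does the varied group sit relative to the reacting atoms?

A: On an atom that loses one bond and gains another. N7-C9 breaks and the new bond N7-C5 forms. C4-C5 drops to a single bond, and C9-C4 rises to a double bond. C9 ends as the central carbon of a ketene, drawn as `CNC(C)(C)C(N)=C=O` for the methyl member and `CC(C)(N)C(N)=C=O` for the hydrogen member. At the transition state four of the five labelled atoms form a ring, and a bond that changes only in its computed order, C9-O3, lies outside it.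

B: What would the methyl group do, judging from the structures alone?

A: The forecaster reasoned that the methyl group would make N7 a stronger donor and would help the new bond to C5 form. The forecaster expected two penalties as well: N7 closing onto C5 with its two methyl groups, and a bond to C9 slightly harder to stretch. The forecaster concluded that the electronic help should matter more than these penalties, and that the methyl member would have the lower barrier by a small margin.

B: And the barriers?

A: Unless something else is named, an energy here is an electronic energy at ωB97M-V/def2-TZVP on geometries from B3LYP-D3(BJ)/def2-SVP in the gas phase, and a barrier is counted from the minimum at the reactant end of the path. The blind forecast that the methyl member would have the lower barrier holds: the barrier in electronic energy above the minimum at the reactant end of the path at ωB97M-V/def2-TZVP//B3LYP-D3(BJ)/def2-SVP in the gas phase for the methyl member, 57.4 kcal/mol, is lower than that for the hydrogen member, 61.6 kcal/mol.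

B: The size of the gap?

A: The blind forecast of 1.5 kcal/mol for the gap by which the methyl member would lie below the other, both barriers taken in electronic energy above the minimum at the reactant end of the path at ωB97M-V/def2-TZVP//B3LYP-D3(BJ)/def2-SVP in the gas phase, came out 2.7 kcal/mol too small.

B: Stated from one member to the other?

A: The barrier in electronic energy above the minimum at the reactant end of the path at ωB97M-V/def2-TZVP//B3LYP-D3(BJ)/def2-SVP in the gas phase of the methyl member lies 4.2 kcal/mol below that of the hydrogen member.

B: Now the transition states, beginning with the bond to C5.

A: By bond order is meant the Wiberg bond order in the IAO basis, at B3LYP-D3(BJ)/def2-SVP. In the calculation, the share of its change in bond order that C5-N7 has made at the transition state of the hydrogen member, 51%, and the share of its change in bond order that N7-C5 has made at the transition state of the methyl member, 50%, are about the same. The optimised structures have N7-C5 at 1.97 Å at the transition state of the methyl member, and C5-N7 at 1.94 Å at the transition state of the hydrogen member.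

B: And the bond from N7 to C9?

A: C9-N7 at the transition state of the hydrogen member, 1.54 Å, and N7-C9 at the transition state of the methyl member, 1.54 Å, are about the same. On bond order, the share of its change in bond order that C9-N7 has made at the transition state of the hydrogen member, 33%, and the share of its change in bond order that N7-C9 has made at the transition state of the methyl member, 34%, are about the same.

B: How do the two bonds stand within the methyl member?

A: At the transition state of the methyl member, N7-C9 is less advanced than N7-C5.

B: Where on the path do the saddle points lie?

A: The transition state is central in both members.

B: Where does the step end?

A: The reaction energy in electronic energy between the minima at the two ends of the path at ωB97M-V/def2-TZVP//B3LYP-D3(BJ)/def2-SVP in the gas phase for the hydrogen member, 29.3 kcal/mol, and that for the methyl member, 29.2 kcal/mol, are about the same.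

B: And with the method behind the geometries?

A: For the methyl member the calculation comes to a barrier for the methyl member of 57.2 kcal/mol in electronic energy above the minimum at the reactant end of the path at B3LYP-D3(BJ)/def2-SVP in the gas phase. Beside it stands a barrier for the hydrogen member of 61.5 kcal/mol in electronic energy above the minimum at the reactant end of the path at B3LYP-D3(BJ)/def2-SVP in the gas phase.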